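`C/[CH:7]=[C:3](O)/[N:9]=[C:8](\C)O`

The bonds to be made and changed are C7-C8, C3-C7, C3-N9 and C8-N9, in the reaction `C/[CH:7]=[C:3](O)/[N:9]=[C:8](\C)O>>C[C@@H:7]1[C:3](O)=[N:9][C@@:8]1(C)O`. The bonds that change in this step: a carbon-carbon bond forms, a carbon-nitrogen single bond becomes a double bond, a carbon-carbon double bond becomes a single bond and a carbon-nitrogen double bond becomes a single bond; the members of its class, steps that start from one molecule, drawn from a public data set and recomputed here, share this pattern. Membership goes by the changing bonds and by which of them share an atom, not by what else the molecule bears; the largest member has 10 non-hydrogen atoms. The reactant is a neutral open chain with no ring, and its reacting atoms run in the sequence C7, C3, N9, C8. As drawn, C3-C7 and C8-N9 are double bonds, and C3-N9 is the single bond between them. C7 bears a methyl group and a hydrogen. C3 bears a hydroxyl group. N9 bears no hydrogen and is bonded only to C3 and C8. C8 bears a methyl group and a hydroxyl group. C7 and C8 stand at the two ends of this sequence, and the new bond C7-C8 forms between them. C3-C7 drops to a single bond, C8-N9 drops to a single bond, and C3-N9 rises to a double bond. At the saddle point the reacting atoms form a ring of four atoms. The product is a cyclic imine closed by C7-C8, with two stereocentres: C7, bearing its methyl group and hydrogen, and C8, bearing its methyl and hydroxyl groups. The hydroxyl group on C3 now stands on the carbon-nitrogen double bond. One level throughout, B3LYP-D3(BJ)/def2-SVP, gas phase, geometries and harmonic frequencies included; in this class one molecule passes through the saddle point; each barrier is taken from the minimum at the reactant end of the path. At absolute zero the vibrations still hold energy, the zero-point energy; its change up to the saddle point corrects the electronic barrier. A correction of -0.7 kcal/mol leads from this step's barrier of 33.7 kcal/mol in electronic energy to 33.0 kcal/mol with zero-point energy. The class is counted over 190 steps: their median correction is -0.9 kcal/mol, and four in five of them fall between -1.7 kcal/mol and -0.4 kcal/mol; the step told here lies inside that range. For a further step of the class: its electronic barrier less 0.9 kcal/mol, margin 0.8 kcal/mol: enough in at least four of five counted steps. What the median correction gives here, 32.8 kcal/mol, misses the computed 33.0 kcal/mol by 0.2 kcal/mol: inside the margin.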